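Take `Br[C:2]([CH:7]=[C:6]=[O:8])=[O:10].FC(F)(F)[CH:3]=[O:9]>>FC(F)(F)[C@H:3]1[O:10][C:2](Br)=[CH:7][C:6](=[O:8])[O:9]1` and ask which bonds have to be made and broken: O10-C3 and C6-O9 are the two to make, and you find no bond broken outright. The step drawn here, read from left to right, is a [4+2] cycloaddition of an alpha-oxoketene with a carbonyl compound to a 1,3-dioxin-4-one.

What does each molecule bring? One partner, `[O:8]=[C:6]=[CH:7][C:2](=[O:10])Br`, is a chain of three carbons. C2 carries the bromine and, by a double bond, O10. C7, with its one hydrogen, links C2 to C6, the ketene carbon, which carries O8. The other partner, `[O:9]=[CH:3]C(F)(F)F`, is trifluoroacetaldehyde: C3 carries one hydrogen, the trifluoromethyl group and, by a double bond, O9.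

Which atoms meet? Follow the chain of four atoms from O10 through C2 and C7 to C6. Its two ends, O10 and C6, take up the pair C3 and O9, with O10 joined to C3 and O9 joined to C6. What happens to the bonds in between? O10-C2 drops to a single bond. C2-C7 rises to a double bond. C7-C6 drops to a single bond, and C3-O9 drops to a single bond.

And what is new in the product, `[O:8]=[C:6]1[CH:7]=[C:2](Br)[O:10][C@H:3](C(F)(F)F)[O:9]1`? You now have a six-membered ring of C3, O10, C2, C7, C6 and O9. C2 bears the bromine on the ring double bond, and C6 is a ring carbonyl carbon with O8. C3, set between the two ring oxygens, bears its hydrogen and the trifluoromethyl group, and it is drawn as a stereocentre of one configuration.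

On geometries from B3LYP-D3(BJ)/def2-SVP throughout: electronic energies in the gas phase, with barriers from the complex of the two partners. From the separated molecules this step's barrier at B3LYP-D3(BJ)/def2-SVP reads 1.1 kcal/mol; they first bind to a complex 6.8 kcal/mol below them, and from that complex the barriers here are counted. The depth of the complex is no sharp number here: in a double-zeta basis close partners borrow each other's basis functions, and that lowers both the complex and the transition state by a few kcal/mol against the separated molecules. +2.4 kcal/mol: by so much this step's barrier moves from B3LYP-D3(BJ)/def2-SVP, 7.9 kcal/mol, to B3LYP-D3(BJ)/def2-TZVP, 10.3 kcal/mol. Eight of ten of the 248 steps of its class computed alike show a move between +0.8 kcal/mol and +2.4 kcal/mol, with a median of +1.7 kcal/mol: this step lies at the upper edge of that span. What to allow for on a next step of this class computed alike: 0.9 kcal/mol around the barrier at B3LYP-D3(BJ)/def2-SVP with the class's median added, as in eight of ten or more of these steps. On this step itself 7.9 kcal/mol with the median added gives 9.6 kcal/mol, 0.7 kcal/mol from the 10.3 kcal/mol at B3LYP-D3(BJ)/def2-TZVP: within that allowance; without the median added the miss is 2.4 kcal/mol; this step is itself among the 248 steps counted.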